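Let us begin with what we have drawn on the board. The nitrone `[CH2:1]=[N+:9]([O-:7])CC` carries an ethyl group on N9, and O7 sits on that same nitrogen with a formal negative charge. Its carbon end, C1, is a plain methylene joined to N9 by a double bond. The alkyne `[CH:2]#[C:6]C` has a methyl group on C6 and a hydrogen on C2.

The two ends of the nitrone, C1 and O7, must each find one end of the triple bond, and we can line them up in two ways. On the substituted carbon at carbon path, C1-C6 forms and O7-C2 forms, and we arrive at `CC[N:9]1[CH2:1][C:6](C)=[CH:2][O:7]1`. On the substituted carbon at oxygen path, C1-C2 forms and O7-C6 forms, and we arrive at `CC[N:9]1[CH2:1][CH:2]=[C:6](C)[O:7]1`. Each product is a five-membered ring of N9, O7, C1, C2 and C6. On both paths C1-N9 drops to a single bond, and C2-C6 drops from a triple bond to a double bond.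

What would someone with only these structures say? The forecaster reasoned that the occupied orbital of the triple bond would lean toward C2. It reasoned that the largest lobe of the nitrone's empty orbital would lie on C1. That should pair C1 with C2 and send O7 to C6. The forecaster thought that a bare oxygen could approach C6 at little cost. It thought that the methyl group would then stay away from the nitrone carbon. The forecaster expected that the substituted carbon at oxygen path would have the lower barrier. The forecaster judged that the two transition states should stay close, with a clear and consistent gap between them.

For the energies on our board, unless something else is named, an energy here is an electronic energy at ωB97M-V/def2-TZVP on geometries from B3LYP-D3(BJ)/def2-SVP in the gas phase, and a barrier is counted from the separated molecules. On the pair of barriers, the blind forecast that the substituted carbon at oxygen path would have the lower barrier holds: the barrier in electronic energy above the separated molecules at ωB97M-V/def2-TZVP//B3LYP-D3(BJ)/def2-SVP in the gas phase on the substituted carbon at oxygen path, 13.7 kcal/mol, is lower than that on the substituted carbon at carbon path, 16.7 kcal/mol. The blind forecast of 2.0 kcal/mol for the gap by which the substituted carbon at oxygen path would lie below the other, both barriers taken in electronic energy above the separated molecules at ωB97M-V/def2-TZVP//B3LYP-D3(BJ)/def2-SVP in the gas phase, came out 1.0 kcal/mol too small, which counts as a hit.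

Now we walk each path to its saddle point, where the reacting atoms form a ring of five atoms. We also need a measure of progress for the new bonds: the bond orders are of Wiberg's kind, in the IAO basis, at B3LYP-D3(BJ)/def2-SVP. The optimised structure on the first alignment has C1-C6 at 2.19 Å and O7-C2 at 2.12 Å at the transition state of the substituted carbon at carbon path. In bond orders, C1-C6 has covered 34% of the way to its product bond order, and O7-C2 has covered 29% of the way to its product bond order.

Turning to the other alignment, the computed saddle point has C1-C2 at 2.14 Å and O7-C6 at 2.18 Å at the transition state of the substituted carbon at oxygen path. There, C1-C2 has covered 37% of the way to its product bond order, and O7-C6 has covered 27% of the way to its product bond order. As for where these saddle points stand along the reaction, the transition state is early in both paths.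

Now we set the two paths side by side. In the calculation, the substituted carbon at oxygen path is favoured over the substituted carbon at carbon path, of the paths computed. Put as a number, the barrier in electronic energy above the separated molecules at ωB97M-V/def2-TZVP//B3LYP-D3(BJ)/def2-SVP in the gas phase of the substituted carbon at oxygen path lies 3.0 kcal/mol below that of the substituted carbon at carbon path.

Beyond the saddle points stand the two ring products, and we can compare them as well: the reaction energy in electronic energy between the separate, relaxed molecules of the two sides at ωB97M-V/def2-TZVP//B3LYP-D3(BJ)/def2-SVP in the gas phase on the substituted carbon at carbon path, -48.0 kcal/mol, is higher than that on the substituted carbon at oxygen path, -51.5 kcal/mol. A last comparison goes on the board: the barrier in electronic energy above the separated molecules at B3LYP-D3(BJ)/def2-SVP in the gas phase on the substituted carbon at carbon path, 12.0 kcal/mol, is higher than that on the substituted carbon at oxygen path, 8.8 kcal/mol.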